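`CCC(=O)[N-:8][N+:6](C)=[CH2:4].C[CH:2]=[CH2:9]`

Two new bonds have to be made, one at C4 and one at N8, the two ends of the dipole `CCC(=O)[N-:8][N+:6](C)=[CH2:4]`, and both go to the alkene `C[CH:2]=[CH2:9]`, at C2 and C9. N6 stands between the two ends and carries a methyl group. N8 carries the carbonyl group with its ethyl chain. C4-N6 drops to a single bond. C2-C9 drops to a single bond as well. Each product holds a ring of five atoms.

C2 carries a methyl group and C9 is a bare methylene end. Which alkene carbon goes to which end of the dipole? With C2 at nitrogen, C4-C9 and N8-C2 form, as in `CCC(=O)[N-:8][N+:6](C)=[CH2:4].C[CH:2]=[CH2:9]>>CCC(=O)[N:8]1[N:6](C)[CH2:4][CH2:9][C@H:2]1C`. With C2 at carbon, C4-C2 and N8-C9 form, as in `CCC(=O)[N-:8][N+:6](C)=[CH2:4].C[CH:2]=[CH2:9]>>CCC(=O)[N:8]1[N:6](C)[CH2:4][C@@H:2](C)[CH2:9]1`. C2 is the substituted carbon in the names of the paths.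

Each pairing comes with two shapes of transition state, endo and exo, and the reference group for both words is the methyl group. The two products drawn for a pairing are mirror images, but the hand is arbitrary, as each path gives both: `CCC(=O)N1[C@H](C)CCN1C` is drawn for the endo path and `CCC(=O)N1[C@@H](C)CCN1C` for the exo path at nitrogen, `CCC(=O)N1C[C@H](C)CN1C` and `CCC(=O)N1C[C@@H](C)CN1C` at carbon. That makes four paths from the same two molecules. What does each look like at its transition state, how high is each barrier, and which of the two shapes at nitrogen has the lower one?

The geometry comes up for settling now, and with it the progress of each new bond. By bond order is meant the Wiberg bond order in the IAO basis, at B3LYP-D3(BJ)/def2-SVP. The optimised structure with the endo shape at nitrogen has 2.20 Å for C4-C9 and 2.35 Å for N8-C2 at the transition state of the endo substituted carbon at nitrogen path. Here C4-C9 has made 36% of its change in bond order, and N8-C2 has made 26% of its change in bond order. With C2 moved to carbon, the distances are 2.22 Å for C4-C2 and 2.28 Å for N8-C9 at the transition state of the endo substituted carbon at carbon path. In this structure C4-C2 has made 36% of its change in bond order, and N8-C9 has made 29% of its change in bond order. The exo shape of that pairing has 2.24 Å for C4-C2 and 2.28 Å for N8-C9 at the transition state of the exo substituted carbon at carbon path. There C4-C2 has made 35% of its change in bond order, and N8-C9 has made 29% of its change in bond order. Back at nitrogen, the exo shape has 2.19 Å for C4-C9 and 2.37 Å for N8-C2 at the transition state of the exo substituted carbon at nitrogen path. Its bonds stand like this: C4-C9 has made 36% of its change in bond order, and N8-C2 has made 25% of its change in bond order. As for the place of these saddle points along the way, the transition state is early in all four paths.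

How high, then, are the four barriers? Energies are given in electronic energy at ωB97M-V/def2-TZVP//B3LYP-D3(BJ)/def2-SVP in the gas phase and a barrier is counted from the separated molecules, unless something else is named. The calculation gives a barrier on the endo substituted carbon at nitrogen path of 12.6 kcal/mol in electronic energy above the separated molecules at ωB97M-V/def2-TZVP//B3LYP-D3(BJ)/def2-SVP in the gas phase. Beside it stands a barrier on the endo substituted carbon at carbon path of 14.4 kcal/mol in electronic energy above the separated molecules at ωB97M-V/def2-TZVP//B3LYP-D3(BJ)/def2-SVP in the gas phase. The third path comes to a barrier on the exo substituted carbon at carbon path of 13.6 kcal/mol in electronic energy above the separated molecules at ωB97M-V/def2-TZVP//B3LYP-D3(BJ)/def2-SVP in the gas phase. The fourth path has a barrier on the exo substituted carbon at nitrogen path of 10.8 kcal/mol in electronic energy above the separated molecules at ωB97M-V/def2-TZVP//B3LYP-D3(BJ)/def2-SVP in the gas phase.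

What does the shape do within each pairing? For the pair at carbon, the barrier in electronic energy above the separated molecules at ωB97M-V/def2-TZVP//B3LYP-D3(BJ)/def2-SVP in the gas phase on the endo substituted carbon at carbon path, 14.4 kcal/mol, and that on the exo substituted carbon at carbon path, 13.6 kcal/mol, are about the same. For the pair at nitrogen, from the endo substituted carbon at nitrogen path to the exo substituted carbon at nitrogen path the barrier in electronic energy above the separated molecules at ωB97M-V/def2-TZVP//B3LYP-D3(BJ)/def2-SVP in the gas phase goes down by 1.8 kcal/mol, from 12.6 kcal/mol to 10.8 kcal/mol. The exo substituted carbon at nitrogen path is favoured over the endo substituted carbon at nitrogen path, of the paths computed.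

How do the four paths stand across the pairings? Across the series, the lowest barrier in electronic energy above the separated molecules at ωB97M-V/def2-TZVP//B3LYP-D3(BJ)/def2-SVP in the gas phase in the series is 10.8 kcal/mol, on the exo substituted carbon at nitrogen path. The four barriers span a range of 3.6 kcal/mol between the lowest and the highest value of the barrier in electronic energy above the separated molecules at ωB97M-V/def2-TZVP//B3LYP-D3(BJ)/def2-SVP in the gas phase in the series.

One question remains, on the products themselves: how do the four reaction energies compare? In rising order of the reaction energy in electronic energy between the separate, relaxed molecules of the two sides at ωB97M-V/def2-TZVP//B3LYP-D3(BJ)/def2-SVP in the gas phase: the endo substituted carbon at nitrogen path, -48.9 kcal/mol, and the exo substituted carbon at nitrogen path, -48.9 kcal/mol, and the endo substituted carbon at carbon path, -48.0 kcal/mol, and the exo substituted carbon at carbon path, -48.0 kcal/mol, about the same.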